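`c1coc([C:8](/[CH:2]=[CH:3]/COC[CH:1]=[CH2:5])=[CH2:6])c1`

Reading the drawing: a furan ring sits on C8, and C8 is bonded to C2 and to the terminal methylene carbon C6. C3 carries a chain of a methylene, an ether oxygen and a second methylene, and that chain ends at C1, which is doubly bonded to the terminal carbon C5. The whole step as drawn: `c1coc([C:8](/[CH:2]=[CH:3]/COC[CH:1]=[CH2:5])=[CH2:6])c1>>c1coc([C:8]2=[CH:2][C@@H:3]3COC[C@@H:1]3[CH2:5][CH2:6]2)c1`.

As drawn, from left to right, this step is an intramolecular Diels-Alder reaction. Two bonds form, C3-C1 and C6-C5. C1-C5, C3-C2 and C8-C6 each drop to a single bond, and C2-C8 rises to a double bond. The product is drawn with a six-membered carbon ring fused to a five-membered ring that holds the oxygen. The saddle point studied here has the cis ring fusion.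

Now the forecast from the structures alone. The forecaster reasoned that the furan ring on C8 should raise the diene's highest occupied orbital and lower the barrier somewhat. The forecaster argued that the vinyl end had no withdrawing group and expected no strong polarization. The forecaster judged the three-atom ether tether short enough to bring the termini together. Some energy would still be needed to force the diene into the s-cis arrangement and to bend the tether. The forecaster expected a negative reaction energy because two pi bonds would become two sigma bonds. It thought the furan ring would stay conjugated with the remaining alkene in the product.

One convention for the energies below: unless something else is named, an energy here is an electronic energy at ωB97M-V/def2-TZVP on geometries from B3LYP-D3(BJ)/def2-SVP in the gas phase and a barrier is counted from the reactant at its lowest located minimum. The calculation places this saddle point at a barrier of 22.7 kcal/mol in electronic energy above the reactant at its lowest located minimum at ωB97M-V/def2-TZVP//B3LYP-D3(BJ)/def2-SVP in the gas phase. On the height of the climb, the blind forecast of 25.0 kcal/mol for the barrier in electronic energy above the reactant at its lowest located minimum at ωB97M-V/def2-TZVP//B3LYP-D3(BJ)/def2-SVP in the gas phase came out 2.3 kcal/mol too high.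

What about the zero? The minimum at the reactant end of the path is a starting point of its own, and this count gives a barrier of 22.4 kcal/mol in electronic energy above the minimum at the reactant end of the path at ωB97M-V/def2-TZVP//B3LYP-D3(BJ)/def2-SVP in the gas phase.

Next question: what do other levels give on the same geometries? The barrier in electronic energy above the reactant at its lowest located minimum in the gas phase, always with the saddle point and the minima on both sides as optimised at B3LYP-D3(BJ)/def2-SVP, comes to 17.3 kcal/mol at B3LYP-D3(BJ)/def2-SVP, 22.1 kcal/mol at B3LYP/6-31G(d), 19.7 kcal/mol at M06-2X/6-31G(d), 16.3 kcal/mol at PBE0-D3(BJ)/def2-TZVP and 22.7 kcal/mol at ωB97M-V/def2-TZVP. Each can also be set against the level that produced the geometries. In electronic energy in the gas phase, the change from B3LYP-D3(BJ)/def2-SVP to B3LYP/6-31G(d)//B3LYP-D3(BJ)/def2-SVP raises the barrier, counted from the reactant at its lowest located minimum, by 4.8 kcal/mol. Next, in electronic energy in the gas phase, the change from B3LYP-D3(BJ)/def2-SVP to M06-2X/6-31G(d)//B3LYP-D3(BJ)/def2-SVP raises the barrier, counted from the reactant at its lowest located minimum, by 2.4 kcal/mol. Then, in electronic energy in the gas phase, the change from B3LYP-D3(BJ)/def2-SVP to PBE0-D3(BJ)/def2-TZVP//B3LYP-D3(BJ)/def2-SVP moves the barrier, counted from the reactant at its lowest located minimum, by 1.0 kcal/mol: the two values count as about the same.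

Last, where the step leads. The path has a reaction energy that comes to -41.0 kcal/mol in electronic energy between the minima at the two ends of the path at B3LYP-D3(BJ)/def2-SVP in the gas phase. It also has a reaction energy that comes to -43.0 kcal/mol in electronic energy between the minima at the two ends of the path at ωB97M-V/def2-TZVP//B3LYP-D3(BJ)/def2-SVP in the gas phase. The step has a reaction energy that comes to -44.2 kcal/mol in electronic energy between the reactant and the product, each at its lowest located minimum at ωB97M-V/def2-TZVP//B3LYP-D3(BJ)/def2-SVP in the gas phase. The blind forecast of -38.0 kcal/mol for the reaction energy in electronic energy between the reactant and the product, each at its lowest located minimum at ωB97M-V/def2-TZVP//B3LYP-D3(BJ)/def2-SVP in the gas phase came out 6.2 kcal/mol too high.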